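Let us start with what sits where on `FC(F)(F)/[CH:6]=[CH:2]/[CH:5]=[CH2:9].O=C[C:4](Cl)=[CH2:8]>>O=C[C@:4]1(Cl)[CH2:9][CH:5]=[CH:2][C@H:6](C(F)(F)F)[CH2:8]1`. C6 carries the trifluoromethyl group and C9 is a bare methylene end of the same four-carbon chain. C4 bears a chlorine and a formyl group, and C8 is the methylene end beside it. The new bonds are C9-C4 and C6-C8, C5-C2 gains double-bond character while C6-C2, C5-C9 and C4-C8 drop from double to single bonds, and the product holds a ring of six carbons.

As drawn, from left to right, this step is a Diels-Alder reaction.

The forecaster reasoned that the aldehyde and the chlorine should make the alkene a well activated partner. It thought the trifluoromethyl group on C6 would pull density out of the diene and leave it a poorer partner. With both components short of electrons the orbital match should be worse, and the forecaster expected a barrier above that of a plain pairing. The forecaster judged that joining C6 to C8 was not the orientation the polarization would most favour, and that this should cost a little more. The forecaster reasoned that turning two pi bonds into two new single bonds should release energy, and that the quaternary carbon should give some of it back.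

Now we need a convention on the board: what follows is electronic energy at ωB97M-V/def2-TZVP on geometries from B3LYP-D3(BJ)/def2-SVP in the gas phase, with each barrier counted from the separated molecules, wherever nothing else is named. The calculation puts the saddle point at a 16.6 kcal/mol barrier above the separated molecules, in electronic energy at ωB97M-V/def2-TZVP//B3LYP-D3(BJ)/def2-SVP in the gas phase. The blind forecast of 19.5 kcal/mol for the barrier in electronic energy above the separated molecules at ωB97M-V/def2-TZVP//B3LYP-D3(BJ)/def2-SVP in the gas phase turned out 2.9 kcal/mol too high.

Zero-point energy is the vibrational energy that a molecule retains even in its lowest state. With that term in, the count comes to an 18.2 kcal/mol barrier above the separated molecules, in electronic energy with zero-point energy at ωB97M-V/def2-TZVP//B3LYP-D3(BJ)/def2-SVP in the gas phase. Enthalpy brings us to a 17.5 kcal/mol barrier above the separated molecules, in enthalpy at ωB97M-V/def2-TZVP//B3LYP-D3(BJ)/def2-SVP in the gas phase. Free energy comes next, with a 31.7 kcal/mol barrier above the separated molecules, in free energy (harmonic, 1 atm) at ωB97M-V/def2-TZVP//B3LYP-D3(BJ)/def2-SVP in the gas phase. Now we treat the low modes apart and arrive at a 32.4 kcal/mol barrier above the separated molecules, in free energy (low modes after Grimme, 1 atm) at ωB97M-V/def2-TZVP//B3LYP-D3(BJ)/def2-SVP in the gas phase. Changing the standard state, we write down a 29.8 kcal/mol barrier above the separated molecules, in free energy (harmonic, 1 M) at ωB97M-V/def2-TZVP//B3LYP-D3(BJ)/def2-SVP in the gas phase. Its companion with the low modes treated apart is a 30.5 kcal/mol barrier above the separated molecules, in free energy (low modes after Grimme, 1 M) at ωB97M-V/def2-TZVP//B3LYP-D3(BJ)/def2-SVP in the gas phase.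

From where do we count? Everything so far starts at the separated molecules. The two partners also form a complex, and from that minimum we have a 19.4 kcal/mol barrier above the complex of the two partners, in electronic energy at ωB97M-V/def2-TZVP//B3LYP-D3(BJ)/def2-SVP in the gas phase. The same complex, taken in free energy, gives a 23.6 kcal/mol barrier above the complex of the two partners, in free energy (harmonic, 1 M) at ωB97M-V/def2-TZVP//B3LYP-D3(BJ)/def2-SVP in the gas phase. Counted from the complex of the two partners the barrier in electronic energy at B3LYP-D3(BJ)/def2-SVP in the gas phase is 4.8 kcal/mol higher than counted from the separated molecules. Keep basis-set superposition in mind: with a double-zeta basis, partners that sit close use each other's basis functions, so the complex and the saddle point both come out a few kcal/mol too low relative to the separated molecules.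

Now to where the step leads. The step delivers a reaction energy of -49.8 kcal/mol between the separate, relaxed molecules of the two sides, in electronic energy at ωB97M-V/def2-TZVP//B3LYP-D3(BJ)/def2-SVP in the gas phase. The blind forecast of -37.0 kcal/mol for the reaction energy in electronic energy between the separate, relaxed molecules of the two sides at ωB97M-V/def2-TZVP//B3LYP-D3(BJ)/def2-SVP in the gas phase turned out 12.8 kcal/mol too high. The path spans a reaction energy of -41.6 kcal/mol between the minima at the two ends of the path, in electronic energy at ωB97M-V/def2-TZVP//B3LYP-D3(BJ)/def2-SVP in the gas phase. We also note a reaction energy of -38.1 kcal/mol between the minima at the two ends of the path, in electronic energy at B3LYP-D3(BJ)/def2-SVP in the gas phase.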